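At the reacting atoms of `O=c1o[cH:5][cH:7][cH:6][cH:2]1.O=C1C[C:1](=[CH2:4])C(=O)O1>>O=C1C[C@@:1]2(C(=O)O1)[C@H:5]1OC(=O)[C@H:2]([CH:6]=[CH:7]1)[CH2:4]2`, the ring oxygen sits on C5, the lactone carbonyl carbon sits next to C2, and C1 carries an anhydride carbonyl carbon and a ring methylene group, while C4 is a methylene end with two hydrogens and no other group. As drawn, from left to right, this step is a Diels-Alder reaction of a 2-pyrone with an alkene. The pyrone partner is a six-membered ring of five carbons and one oxygen, and its carbonyl carbon stands between the ring oxygen and C2. The remaining ring carbons run in the order C2, C6, C7, C5; each carries one hydrogen, and these four atoms make up the diene. The alkene partner is a five-membered cyclic anhydride. Its ring oxygen stands between two carbonyl carbons: one is bonded directly to C1, and the other is bonded to the ring methylene group, which is in turn bonded to C1. The C4-C1 double bond is exocyclic, with C1 in the ring and C4 outside it. Two bonds form. C2-C4 joins the methylene end to the carbon next to the lactone carbonyl, and C5-C1 joins the oxygen-bearing carbon of the pyrone to the anhydride ring. No bond breaks. C6-C7 rises to a double bond. C2-C6 drops to a single bond, C7-C5 drops to a single bond, and C4-C1 drops to a single bond. In the product, C1 has four carbon neighbours: C4, C5, the anhydride carbonyl carbon and the ring methylene carbon. It is a spiro centre, shared by the anhydride ring and the new bicyclic skeleton. C5 carries one hydrogen, the ring oxygen, C7 and C1, while C2 carries one hydrogen, the lactone carbonyl carbon, C6 and C4. C2 and C5 are the bridgeheads of that skeleton, joined by three bridges of two atoms each: C6 and C7 with their double bond, C4 and C1, and the lactone carbonyl carbon with the ring oxygen. The product as drawn has a defined configuration at C1, C2 and C5. Energies are electronic, at B3LYP-D3(BJ)/def2-SVP in the gas phase, counted from the complex of the two partners; how far a bond has come means the share made of its change in Wiberg bond order between the path's two ends. 23.0 kcal/mol up to the saddle point, -11.8 kcal/mol from end to end of the path. The saddle point in numbers: C2-C4 2.06 Å (bond order 0.48) and C5-C1 2.32 Å (bond order 0.31). 42%: so far, on the mean, the two forming bonds have come at the saddle point; over 32 steps of the class, computed alike, the median is 40%, and the middle eight tenths run from 37% to 42%: this step lies at the upper edge of that span, within a point of its end. Up to a reaction energy of -13.6 kcal/mol, their median, these steps make up the more downhill half, with saddle points at a median of 40%; the other half at 42%: in this class the bonds have come less far at the saddle points of the more downhill steps; this step is of the less downhill half. Three classes computed alike, in the order of their median reaction energies, each with that median and with the median of how far the bonds have come at its saddle points: a 1,3-dipolar cycloaddition of a nitrile sulfide to an alkene, 662 steps: -34.8 kcal/mol, 27%; this step's class, 32 steps: -13.6 kcal/mol, 40%; a loss of dihydrogen from a five-membered ring (a 1,4-elimination across the ring), 159 steps: +9.0 kcal/mol, 47%. A next step of this step's class has 3 points to allow for around the class's median: eight of ten or more of its steps keep within that; less far the more downhill that next step is. For steps of this kind the more reliable ωB97M-V/def2-TZVP puts the reaction energy about 7 kcal/mol lower than B3LYP-D3(BJ)/def2-SVP does, which would make it about -19 kcal/mol for this step. At ωB97M-V/def2-TZVP the median reaction energy for this step's class would be about -21 kcal/mol in place of -13.6 kcal/mol. At ωB97M-V/def2-TZVP the median reaction energy for the 1,3-dipolar cycloaddition of a nitrile sulfide to an alkene would be about -45 kcal/mol in place of -34.8 kcal/mol.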